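`C[SiH:5](C)[O:6]/[CH:7]=[CH:8]\[CH:1]=[N:9]\c1ccccc1>>C[SiH:5](C)[N:9](c1ccccc1)/[CH:1]=[CH:8]\[CH:7]=[O:6]`

`C[SiH:5](C)[O:6]/[CH:7]=[CH:8]\[CH:1]=[N:9]\C1CC1>>C[SiH:5](C)[N:9](C1CC1)/[CH:1]=[CH:8]\[CH:7]=[O:6]`

The two reactions drawn here belong to one class: read from left to right, each is a 1,5-shift of a silyl group from oxygen to nitrogen.

Both the phenyl member and the cyclopropyl member are built on the same open chain of five heavy atoms, running from O6 through C7, C8 and C1 to N9. At one end of this chain, O6 carries the silyl group, whose silicon atom Si5 also bears two methyl groups and one hydrogen. C7 and C8 are joined by a double bond, C8 and C1 by a single bond, and C1 and N9 by the double bond of an imine. In both reactions the N9-Si5 bond forms and the O6-Si5 bond breaks. In the same step, C7-O6 rises to a double bond, C1-C8 rises to a double bond, C8-C7 drops to a single bond and N9-C1 drops to a single bond. The one group that is changed is the substituent on N9: a phenyl ring in the phenyl member, a cyclopropyl ring in the cyclopropyl member. It is attached directly to N9, an atom that gains a bond in the reaction. Each product is an aldehyde with its carbonyl group at C7-O6, and its N9 bears Si5, C1 and the ring substituent.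

No lower barrier is named where the two lie within 1.0 kcal/mol; the zero of both barriers is the reactant at its lowest located minimum; one set of geometries, from B3LYP-D3(BJ)/def2-SVP, serves both levels; the barriers are given in electronic energy, in the gas phase. The phenyl member comes to a barrier of 8.3 kcal/mol at M06-2X/def2-TZVP, the cyclopropyl member to one of 9.7 kcal/mol; the phenyl member's is the lower by 1.4 kcal/mol. At ωB97M-V/def2-TZVP the calculation gives 6.5 kcal/mol for the phenyl member and 8.0 kcal/mol for the cyclopropyl member; between the two lies a gap of 1.5 kcal/mol, the phenyl member being the lower. The barriers move by -1.8 kcal/mol for the phenyl member and by -1.7 kcal/mol for the cyclopropyl member between M06-2X/def2-TZVP and ωB97M-V/def2-TZVP: the gap (the cyclopropyl member's barrier less the phenyl member's) goes from +1.4 kcal/mol to +1.5 kcal/mol and so moves by 0.1 kcal/mol. Over 72 counted pairs, made of 62 reactions of this class, a gap moves by 0.4 kcal/mol in the median where a barrier moves by 1.3 kcal/mol (sizes alone), and by 0.7 kcal/mol or less in eight pairs of ten; the order that is called at M06-2X/def2-TZVP, in 51 pairs, stands at ωB97M-V/def2-TZVP in 50, is turned round in none and is too close to call in 1; this pair is among those counted. Turning to a further pair of the class, the gap at M06-2X/def2-TZVP stands for the gap at ωB97M-V/def2-TZVP, give or take 0.7 kcal/mol in eight cases of ten; the barriers themselves move at least twice as far: 1.3 kcal/mol in the median against 0.4 kcal/mol; these numbers leave aside how near either level comes to the truth. For this pair the gap's move is 0.1 kcal/mol: within the 0.7 kcal/mol that covers eight cases of ten; the order of the two holds, with the phenyl member the lower at M06-2X/def2-TZVP as at ωB97M-V/def2-TZVP.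

How often such an estimate holds was counted on some computed cases of the class; for further cases it may hold less often.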